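I start with the rings. `c1ccc([C:3]2=[N:6][C@H:9](C3CC3)[CH2:7]2)cc1` and `COC(=O)[C@H:9]1[CH2:7][C:3](c2ccccc2)=[N:6]1` each hold a four-membered ring with one nitrogen in it. I walk round it: C3, N6, C9, C7, and back to C3. C3 bears the phenyl group and a double bond to N6. C7 is a plain methylene. C9 bears one hydrogen and the group that varies. In one member that group is cyclopropyl, joined through a ring carbon. In the other it is methoxycarbonyl, joined through its carbonyl carbon. Nothing else differs.

Now the bonds. C7-C9 breaks. C7-C3 rises to a double bond. N6-C9 rises to a double bond. C3-N6 drops to a single bond. I get an open chain running C7, C3, N6, C9. I fix the position of the change: the varied group sits directly on C9, an atom that loses a bond.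

What should that group do? The forecaster reasoned that C9 would begin to develop pi character toward N6 on the way to the transition state. The forecaster argued that a group able to conjugate with that pi character would stabilize the transition state beyond the reactant. The forecaster judged that the ester carbonyl could overlap with the emerging p orbital on C9. The cyclopropyl group was thought to offer a weaker interaction, one that would depend on orientation. The forecaster expected the methoxycarbonyl member to have the lower barrier, and it guessed a definite figure for the gap.

What follows is electronic energy at ωB97M-V/def2-TZVP on geometries from B3LYP-D3(BJ)/def2-SVP in the gas phase wherever nothing else is named, with each barrier counted from the reactant at its lowest located minimum. The blind forecast that the methoxycarbonyl member would have the lower barrier holds: the barrier in electronic energy above the reactant at its lowest located minimum at ωB97M-V/def2-TZVP//B3LYP-D3(BJ)/def2-SVP in the gas phase for the methoxycarbonyl member, 36.3 kcal/mol, is lower than that for the cyclopropyl member, 40.3 kcal/mol. On the size of the gap, the blind forecast of 2.0 kcal/mol for the gap by which the methoxycarbonyl member would lie below the other, both barriers taken in electronic energy above the reactant at its lowest located minimum at ωB97M-V/def2-TZVP//B3LYP-D3(BJ)/def2-SVP in the gas phase, came out 2.0 kcal/mol too small, which counts as a hit. I carry one difference forward: the barrier in electronic energy above the reactant at its lowest located minimum at ωB97M-V/def2-TZVP//B3LYP-D3(BJ)/def2-SVP in the gas phase of the methoxycarbonyl member lies 4.0 kcal/mol below that of the cyclopropyl member.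

Next I hold the two transition states side by side. The bond to ask about is the one on the varied atom, C7-C9. Bond orders are Wiberg bond orders in the IAO basis, at B3LYP-D3(BJ)/def2-SVP. The two members are about the same in the C7-C9 distance and the share of its change in bond order that C7-C9 has made, all at the transition state. As to where each saddle point sits on the path, the transition state is central in both members.

Then I go to the end of the step. The chains are `C=C(/N=C\C1CC1)c1ccccc1` and `C=C(/N=C\C(=O)OC)c1ccccc1`, and the reaction energy in electronic energy between the separate, relaxed molecules of the two sides at ωB97M-V/def2-TZVP//B3LYP-D3(BJ)/def2-SVP in the gas phase for the cyclopropyl member, 0.0 kcal/mol, is lower than that for the methoxycarbonyl member, 6.1 kcal/mol. One pair of barriers remains: the barrier in electronic energy above the reactant at its lowest located minimum at B3LYP-D3(BJ)/def2-SVP in the gas phase for the methoxycarbonyl member, 32.4 kcal/mol, is lower than that for the cyclopropyl member, 36.6 kcal/mol.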